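What can I read off this step from its structures alone, atom by atom?

Here it is as drawn: `COC(=O)[N-:5][N+:4](C)=[CH2:3].CC(=O)[C:8](C)=[CH2:1]>>COC(=O)[N:5]1[N:4](C)[CH2:3][CH2:1][C@:8]1(C)C(C)=O`. The step drawn here, read from left to right, is a 1,3-dipolar cycloaddition of an azomethine imine to an alkene.

Begin with the groups at the reacting atoms. The azomethine imine `[CH2:3]=[N+:4](C)[N-:5]C(=O)OC` has a formal negative charge on N5, and N5 also bears a methoxycarbonyl group. N4, its neighbour, holds the formal positive charge and a methyl group, and its double bond runs to C3, a methylene end. The alkene `[CH2:1]=[C:8](C)C(C)=O` has another methylene end, C1, double-bonded to C8, and C8 bears a methyl group and an acetyl group.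

On the other side stands one neutral molecule, `COC(=O)[N:5]1[N:4](C)[CH2:3][CH2:1][C@:8]1(C)C(C)=O`. Two bonds form in it: C3-C1 links the two methylene ends, and N5-C8 closes a five-membered ring of N5, N4, C3, C1 and C8. C3-N4 drops to a single bond, and C1-C8 drops to a single bond. The formal charges on N4 and N5 are gone. C8 now carries N5, C1, the methyl group and the acetyl group, and it is drawn with a defined configuration.

The comparison is of electronic energies in the gas phase; each reaction energy is taken between the separate, relaxed molecules of the two sides; the two levels differ in how the energy is computed, not in the structures: the geometries are those of B3LYP-D3(BJ)/def2-SVP. For this step the calculation gives a reaction energy of -38.6 kcal/mol at B3LYP/def2-SVP and of -49.3 kcal/mol at B3LYP-D3(BJ)/def2-SVP; the shift is -10.7 kcal/mol. Within the class, over 238 counted steps, the median shift is -8.8 kcal/mol, with eight of ten between -10.7 kcal/mol and -7.3 kcal/mol; this step, one of those counted, lies at the lower end of that span. On a further step of the class, take 8.8 kcal/mol off its reaction energy at B3LYP/def2-SVP to estimate the one at B3LYP-D3(BJ)/def2-SVP, give or take 1.9 kcal/mol (how far that span reaches from its median); the margin is on the shift between the two levels alone, not on how accurate either level is. For this step the rule yields -38.6 kcal/mol less 8.8 kcal/mol, that is -47.4 kcal/mol, where B3LYP-D3(BJ)/def2-SVP gives -49.3 kcal/mol, a gap of 1.9 kcal/mol, inside the margin.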